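`COc1ccc[c:7]([O:1]/[C:2](C)=[N:6]/C)c1`

C7-N6 has to be made and C7-O1 has to be broken in this step: `COc1ccc[c:7]([O:1]/[C:2](C)=[N:6]/C)c1>>COc1ccc[c:7]([N:6](C)[C:2](C)=[O:1])c1`. As drawn, from left to right, this step is a Chapman rearrangement. On the left stands an aryl imidate. The benzene ring is tied through its carbon C7 to O1, and O1 is tied to C2, the carbon of a carbon-nitrogen double bond to N6. C2 carries a methyl group, and N6 carries a methyl group of its own. On the right stands an amide in which N6 holds three carbons: the ring carbon C7, its methyl carbon and the carbonyl carbon C2. O1 sits on C2 alone, as the carbonyl oxygen. The ring carbon C7 passes from O1 to N6: C7-N6 is the new bond, and C7-O1 is lost. Between the two heteroatoms, O1-C2 rises to a double bond and C2-N6 drops to a single bond. The two ring carbons next to C7 each carry a hydrogen, and a methoxy group stands meta to C7. A reaction energy is the difference between the reactant and the product, each at its lowest located minimum; electronic energies in the gas phase are used throughout; one set of geometries, optimised at B3LYP-D3(BJ)/def2-SVP, serves both levels. This step's reaction energy reads -18.9 kcal/mol at B3LYP/def2-SVP and -21.1 kcal/mol at B3LYP-D3(BJ)/def2-SVP, a shift of -2.2 kcal/mol. Over 151 counted steps of this class, the same change of level shifts the reaction energy by -2.4 kcal/mol in the median, by -3.4 kcal/mol to -1.7 kcal/mol in eight of ten; among those counted, this step lies inside that span. Given a further step of the class, take 2.4 kcal/mol off the value at B3LYP/def2-SVP, and the result estimates its reaction energy at B3LYP-D3(BJ)/def2-SVP, give or take 1.0 kcal/mol (how far the span above reaches from its median); such a margin covers the move from one level to the other and says nothing of the error left at the second. For this step the rule yields -18.9 kcal/mol less 2.4 kcal/mol, that is -21.3 kcal/mol, against -21.1 kcal/mol at B3LYP-D3(BJ)/def2-SVP; the difference, 0.2 kcal/mol, is inside the margin.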